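Question: what does one change of aryl group do to the addition of nitrous oxide across a terminal alkyne?

The single change is the aryl group on the methylene carbon of the alkyne: 2-methoxyphenyl in one member, 3,5-difluorophenyl in the other. The reaction of the 2-methoxyphenyl member is drawn as `[N-:6]=[N+:5]=[O:1].COc1ccccc1C[C:2]#[CH:3]>>COc1ccccc1C[c:2]1[o:1][n:5][n:6][cH:3]1`. The 3,5-difluorophenyl member starts from the alkyne `C#CCc1cc(F)cc(F)c1` and from the same nitrous oxide, and nothing else differs.

Reading the drawing, O1 and N6 are the two ends of `[N-:6]=[N+:5]=[O:1]`, joined through N5, and C2 and C3 are the two carbons of the triple bond. Two bonds form, O1-C2 and N6-C3, and a five-membered ring closes through O1, N5, N6, C3 and C2, as in `COc1ccccc1C[c:2]1[cH:3][n:6][n:5][o:1]1`. C3 carries a hydrogen. C2 carries the methylene carbon, and the aryl ring hangs on that carbon. The methoxy group and the two fluorine atoms stand on the aryl ring. The change therefore sits further off: on no atom that gains a bond, and on no atom next to one.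

Three things are open. How high is the barrier in each member? How do the two new bonds stand at each transition state? Where does each step end?

The level is ωB97M-V/def2-TZVP//B3LYP-D3(BJ)/def2-SVP in the gas phase, the energies are given in electronic energy and a barrier is counted from the separated molecules, unless something else is named. Between the two alkynes, going from the 3,5-difluorophenyl member to the 2-methoxyphenyl member lowers the barrier in electronic energy above the separated molecules at ωB97M-V/def2-TZVP//B3LYP-D3(BJ)/def2-SVP in the gas phase by 1.1 kcal/mol, from 28.3 kcal/mol to 27.2 kcal/mol.

Now the transition states, where the reacting atoms form a ring of five atoms in each member. Bond orders are Wiberg bond orders in the IAO basis, at B3LYP-D3(BJ)/def2-SVP. The bond to ask about next is O1-C2, which forms at the alkyne carbon joined to the methylene carbon. Then comes N6-C3, which forms at the terminal carbon. How far has each of them come in each member, and how evenly do the two change? The two members are about the same in the mean share of their change in bond order that the two forming bonds have made, the share of its change in bond order that O1-C2 has made, the share of its change in bond order that N6-C3 has made and the synchronicity, all at the transition state. As for the position along the path, the transition state is early in both members.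

The end of the path remains. For the two products, the reaction energy in electronic energy between the separate, relaxed molecules of the two sides at ωB97M-V/def2-TZVP//B3LYP-D3(BJ)/def2-SVP in the gas phase for the 3,5-difluorophenyl member, -45.8 kcal/mol, is higher than that for the 2-methoxyphenyl member, -48.8 kcal/mol.

One further comparison concerns the energies from the geometry calculation itself. The 3,5-difluorophenyl alkyne has a barrier of 22.7 kcal/mol in electronic energy above the separated molecules at B3LYP-D3(BJ)/def2-SVP in the gas phase for the 3,5-difluorophenyl member. The 2-methoxyphenyl alkyne shows a barrier of 21.7 kcal/mol in electronic energy above the separated molecules at B3LYP-D3(BJ)/def2-SVP in the gas phase for the 2-methoxyphenyl member.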